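`COC(=O)Oc1cc[c:1]([O:4]/[C:9](C(F)(F)F)=[N:6]/C)cc1>>COC(=O)Oc1cc[c:1]([N:6](C)[C:9](C(F)(F)F)=[O:4])cc1`

`C/[N:6]=[C:9](\C(F)(F)F)[O:4][c:1]1ccc([N+](=O)[O-])cc1>>C[N:6]([C:9](C(F)(F)F)=[O:4])[c:1]1ccc([N+](=O)[O-])cc1`

Taken from left to right as drawn, the one reaction is a Chapman rearrangement and so is the other.

Common to the methoxycarbonyloxy member and the nitro member is one reacting unit, with the same labels in each: a benzene ring joined through its carbon C1 to O4, O4 joined to C9, and C9 carrying a trifluoromethyl group and a double bond to N6, which bears a methyl group. The left-hand side of each reaction is thus an aryl imidate with one substituent on the ring. The right-hand side of each is an isomer of its left-hand side, a trifluoroacetamide in which N6 carries the methyl group, the ring and C9, while O4 is bonded to C9 alone. In both reactions C1-N6 forms, a bond that the left-hand side lacks, and C1-O4 breaks. O4-C9 rises to a double bond, and C9-N6 drops to a single bond.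

The one group changed from one member to the other is the ring substituent: a methoxycarbonyloxy group in the methoxycarbonyloxy member, a nitro group in the nitro member. On both sides of each reaction it stands on the ring carbon para to C1, three ring bonds from C1, on no atom whose bonds change and next to none. The methoxycarbonyloxy group is attached to that carbon through one of its oxygen atoms, the nitro group through its nitrogen atom.

The structures of reactants and products were optimised once, at B3LYP-D3(BJ)/def2-SVP, and their harmonic frequencies come from that level too; either member's reaction energy is a difference between the reactant and the product, each at its lowest located minimum: right-hand side less left-hand side; the reaction energies compared come from the single level B3LYP-D3(BJ)/def2-SVP, for the gas phase; lower means more negative or less positive, and a lower member is named only where the two differ by more than 1.0 kcal/mol; the conditions behind a free energy are an ideal gas at 1 atm for each molecule, and 298.15 K.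

In electronic energy, -21.9 kcal/mol is computed as the reaction energy of the methoxycarbonyloxy member, -19.8 kcal/mol as that of the nitro member: the methoxycarbonyloxy member is lower in reaction energy by 2.1 kcal/mol.

The methoxycarbonyloxy member has a reaction energy of -20.3 kcal/mol in free energy, the nitro member one of -19.1 kcal/mol, so that the methoxycarbonyloxy member lies 1.2 kcal/mol lower.

On paper, the nitro member's reaction forwards and the methoxycarbonyloxy member's backwards add up to an exchange, whose energy is the nitro member's reaction energy less the methoxycarbonyloxy member's.

As the kind of energy changes, the methoxycarbonyloxy member's reaction energy shifts by +1.6 kcal/mol, the nitro member's by +0.7 kcal/mol; that takes the difference from +2.1 kcal/mol to +1.2 kcal/mol: a change of 0.9 kcal/mol.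

For this class the count runs over 178 pairs, which draw on 132 reactions: by size, reaction energies shift by 1.0 kcal/mol in the median and differences change by 0.5 kcal/mol; eight in ten differences change by no more than 0.9 kcal/mol; for the 67 pairs that can be ranked in electronic energy, the ranking in free energy is the same in 55, reversed in none and too close to call in 12; that count includes this pair.

On a further pair from this class, take the difference as it stands in electronic energy and use that value in free energy: eight pairs out of ten stay within 0.9 kcal/mol; of the 67 ranked pairs the ranking survives in 55; for a single reaction energy the median shift is 1.0 kcal/mol, two times the difference's 0.5 kcal/mol or more; the accuracy of the harmonic treatment is not what these counts test.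

This pair's own difference changes by 0.9 kcal/mol between the two settings, within the rule's 0.9 kcal/mol; in electronic energy as in free energy, the lower reaction energy belongs to the methoxycarbonyloxy member.

How often such an estimate holds was counted on some computed cases of the class; for further cases it may hold less often.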